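`CC(C)(C)[C:2]1=[CH:3][CH2:4][CH2:1]1>>CC(C)(C)[C:2]([CH:3]=[CH2:4])=[CH2:1]`

`F[C:2]1=[CH:3][CH2:4][CH2:1]1>>F[C:2]([CH:3]=[CH2:4])=[CH2:1]`

The pair shown is made of two reactions of a single class: from left to right as drawn, an electrocyclic ring opening of a cyclobutene each time.

Both the tert-butyl member and the fluoro member have on the left-hand side a four-membered carbon ring holding one double bond, and on the right-hand side an open-chain diene. The ring is closed by C4-C1, and in both members this bond breaks. C3-C2, the double bond of the ring, drops to a single bond. C4-C3 rises to a double bond, and C2-C1 rises to a double bond. On the right-hand side C1 and C4 are the two methylene ends of the chain, with C2 and C3 between them. The one group that is changed is the substituent on C2: a tert-butyl group in the tert-butyl member, a fluorine atom in the fluoro member. On each side that group sits directly on C2, an atom whose bonds change. C2 is bonded to C1, one end of the bond that breaks.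

Neither the level nor the medium changes: each number is a reaction energy at B3LYP-D3(BJ)/def2-SVP in the gas phase; a difference of 1.0 kcal/mol or less is too close to call; above that, the lower reaction energy is the more negative or less positive one; the four numbers rest on the structures optimised at B3LYP-D3(BJ)/def2-SVP, on which the harmonic frequencies are computed at the same level; a reaction energy is, for both members, the difference between the reactant and the product, each at its lowest located minimum, left-hand side subtracted from right-hand side; zero-point correction means adding, for each molecule, the energy that its harmonic vibrations keep at absolute zero.

In electronic energy the reaction energy of the tert-butyl member is -4.6 kcal/mol and that of the fluoro member -11.2 kcal/mol; the two differ by 6.6 kcal/mol, with the fluoro member the lower.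

In the zero-point-corrected energy the tert-butyl member shows a reaction energy of -5.2 kcal/mol, the fluoro member one of -12.2 kcal/mol, so that the fluoro member lies 7.0 kcal/mol lower.

Run the fluoro member's reaction forwards and the tert-butyl member's backwards, on paper: the energy of that exchange is the fluoro member's reaction energy less the tert-butyl member's.

The step from electronic energy to the zero-point-corrected energy changes the reaction energy of the tert-butyl member by -0.6 kcal/mol and that of the fluoro member by -1.0 kcal/mol; the difference was -6.6 kcal/mol and becomes -7.0 kcal/mol: a change of 0.4 kcal/mol.

The count for this class covers 177 pairs built from 120 reactions: 0.2 kcal/mol is the median size of a difference's change, 0.8 kcal/mol that of a reaction energy's shift; in eight pairs out of ten the change is 0.3 kcal/mol or less; of 114 pairs with a lower member in electronic energy, that member is still the lower in the zero-point-corrected energy in 111, the other one in none, and the call is too close in 3; this pair was itself counted.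

On a further pair from this class, take the difference in the zero-point-corrected energy to be its value in electronic energy: within 0.3 kcal/mol of that value eight times out of ten; of the 114 ranked pairs the ranking survives in 111; single reaction energies are shifted at least twice as much, 0.8 kcal/mol against 0.2 kcal/mol in the median; the counts compare one setting with the other and give no verdict on the harmonic treatment.

This pair: a change of 0.4 kcal/mol in the difference, outside the 0.3 kcal/mol that covers eight pairs in ten; the ranking is the same both times: the fluoro member lies lower in electronic energy and in the zero-point-corrected energy.

How often such an estimate holds was counted on some computed cases of the class; for further cases it may hold less often.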